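We start with what the forecaster had in front of it: the drawn structures, the bonds that change, the level, the medium and the question, and no number from the calculation. So we put the same thing on the board: `CCOc1cccc[n:1]1.COC[CH2:5][Br:9]>>CCOc1cccc[n+:1]1[CH2:5]COC.[Br-:9]`. The step drawn here, read from left to right, is a Menshutkin-type alkylation of an azine at nitrogen by an alkyl halide. Partner A is `CCOc1cccc[n:1]1`, which bears N1, and partner B is `COC[CH2:5][Br:9]`, which bears C5 and Br9.

What can we read off the drawing? In partner A, the ring nitrogen N1 has an ethoxy group on the neighbouring ring carbon. In partner B, C5 carries Br9, and the next carbon carries a methoxy group. N1-C5 forms and C5-Br9 breaks, so N1 ends with a positive formal charge and the bromine leaves as bromide.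

The forecaster expected the ethoxy group to act in two ways. It should make N1 somewhat more nucleophilic (a premise that is probably mistaken, since the inductive pull of a neighbouring alkoxy group tends to make the ring nitrogen less nucleophilic), but it should also get in the way of the approach to C5. The forecaster judged that the second effect would put the barrier a little above that of plain pyridine with a simple primary bromide. It reasoned that bromide, a good leaving group on a long and polarizable bond, should let C5-Br9 stretch considerably at the transition state, and that N1-C5 should stay fairly long. The forecaster argued that the acetonitrile continuum should stabilise the ion pair being formed. It concluded that the transition state should be central.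

Now we turn to the calculation. The saddle point carries a single imaginary frequency of 411i cm-1. The path has a single stage.

Let us take the two bonds one at a time. The bond to bromine starts from a C5-Br9 distance of 1.99 Å at the reactant end of the path. The optimised saddle point has a C5-Br9 distance of 2.48 Å at the transition state. The forecast of 2.50 Å for C5-Br9 is 0.02 Å longer than the calculated value and counts as a hit.

The new bond finishes with an N1-C5 distance of 1.48 Å at the product end of the path. At the saddle point we find an N1-C5 distance of 2.24 Å at the transition state. The forecast of 2.10 Å for N1-C5 is 0.14 Å shorter than the calculated value and counts as a hit.

How high is this point? Before we talk about height, what follows is electronic energy at ωB97M-V/def2-TZVP on geometries from B3LYP-D3(BJ)/ma-def2-SVP (with p functions on hydrogen) in a conductor-like polarizable continuum model of acetonitrile wherever nothing else is named, with each barrier counted from the separated molecules; the geometries were optimised in that medium too. Splitting the climb into its parts, the 1.2 kcal/mol of electronic energy to distort partner A, the 21.8 kcal/mol of electronic energy to distort partner B and the electronic interaction energy of -9.4 kcal/mol between them add up to the barrier of 13.6 kcal/mol in electronic energy above the separated molecules at B3LYP-D3(BJ)/ma-def2-SVP (with p functions on hydrogen) in a conductor-like polarizable continuum model of acetonitrile.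

The figure we carry forward for the climb is a barrier of 18.9 kcal/mol in electronic energy above the separated molecules at ωB97M-V/def2-TZVP//B3LYP-D3(BJ)/ma-def2-SVP (with p functions on hydrogen) in a conductor-like polarizable continuum model of acetonitrile. The blind forecast of 23.0 kcal/mol for the barrier in electronic energy above the separated molecules at ωB97M-V/def2-TZVP//B3LYP-D3(BJ)/ma-def2-SVP (with p functions on hydrogen) in a conductor-like polarizable continuum model of acetonitrile lies 4.1 kcal/mol over the calculated value.

Between the two relaxed ends of the step, the calculation places a -16.4 kcal/mol reaction energy in electronic energy between the separate, relaxed molecules of the two sides at ωB97M-V/def2-TZVP//B3LYP-D3(BJ)/ma-def2-SVP (with p functions on hydrogen) in a conductor-like polarizable continuum model of acetonitrile.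

That leaves the question of how far the bonds have come at the saddle point. Here the bond orders are of Wiberg's kind, in the IAO basis and the charges are IAO charges, at B3LYP-D3(BJ)/ma-def2-SVP (with p functions on hydrogen). The structure has N1-C5 with a bond order of 0.27 at the transition state and C5-Br9 with a bond order of 0.50. On the bromine we read a charge of -0.14 e on Br9 at the reactant end of the path, and then a charge of -0.61 e on Br9 at the transition state. N1-C5 has made 29% of its change in bond order, and C5-Br9 has made 48% of its change in bond order. C5-Br9 is further along than N1-C5 at the transition state. On average the two forming and breaking bonds stand at 38% of their change in bond order at the transition state. The blind forecast that the transition state would be central does not hold: this is an early transition state.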